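What happens to the atoms in this step, and how far does its barrier depend on the kind of calculation?

Take the step as drawn, `N[C:7](C[CH2:3][CH:9]=O)=[O:5]>>N[C:7]1([O:5][CH:9]=O)C[CH2:3]1`: an amide group sits on C7, an aldehyde group sits on C9, and C3 is the methylene carbon next to C9.

A carbon-carbon bond forms, a carbon-oxygen bond forms, a carbon-carbon bond breaks and a carbon-oxygen double bond becomes a single bond: this pattern the step shares with the other members of its class, steps that start from one molecule, all from two public data sets, all recomputed alike.

Membership goes by the changing bonds and by which of them share an atom, not by what else the molecule bears; the largest member has 10 non-hydrogen atoms.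

The reactant is an open chain of four carbons with the amide at one end and the aldehyde at the other. C7 bears the amino group, O5 and an unlabelled methylene group, and that methylene group links C7 to C3. C9 bears a hydrogen and an oxygen of its own, which carries no label. Now the changes, atom by atom. C3-C7 forms and C3-C9 breaks, so C3 trades C9 as a neighbour for C7. C9-O5 forms, and C7-O5 drops to a single bond. At the saddle point, the reacting atoms C3, C7, O5 and C9 form a ring of four atoms. The product has a new three-membered carbon ring, made of C7, C3 and the unlabelled methylene group. C7 now bears the amino group and O5 on that ring, and O5 links it to C9, which makes a formate ester group.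

Both barriers are electronic energies in the gas phase, counted from the minimum at the reactant end of the path, on geometries from B3LYP-D3(BJ)/def2-SVP.

The barrier of this step: 73.7 kcal/mol at B3LYP-D3(BJ)/def2-SVP; 75.4 kcal/mol at ωB97M-V/def2-TZVP; the move, +1.7 kcal/mol.

Over 119 steps of the class, computed alike, that change has a median of -0.3 kcal/mol; its middle eight tenths run from -3.0 kcal/mol to +3.2 kcal/mol: this step lies inside that span.

A small median move, -0.3 kcal/mol: the allowance is what to mind; for a next step computed alike expect the barrier at ωB97M-V/def2-TZVP within 3.5 kcal/mol of its barrier at B3LYP-D3(BJ)/def2-SVP plus the class's median: of the steps counted, eight of ten or more bear that out.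

On this step itself the barrier at B3LYP-D3(BJ)/def2-SVP lies 1.7 kcal/mol from the one at ωB97M-V/def2-TZVP; the median added brings it to 73.4 kcal/mol, 2.0 kcal/mol away: within the allowance; on this step the median added makes the miss larger, not smaller.

This step is one of the 119 steps counted.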